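`FC(F)[C:2]#[N+:4][S-:1].C[C:7](C)=[CH:5]c1ccoc1>>C[C:7]1(C)[S:1][N:4]=[C:2](C(F)F)[C@H:5]1c1ccoc1`

`[CH:2]#[N+:4][S-:1].C[C:7](C)=[CH:5]c1ccoc1>>C[C:7]1(C)[S:1][N:4]=[CH:2][C@@H:5]1c1ccoc1`

Read from left to right, both reactions drawn here are of one class: each is a 1,3-dipolar cycloaddition of a nitrile sulfide to an alkene.

The alkene is identical in the difluoromethyl member and the hydrogen member: its carbon-carbon double bond is C5-C7, where C7 bears two methyl groups and C5 bears one hydrogen atom and a furan ring. That ring is attached through a carbon with no bond to the ring oxygen. The partner in each member is a nitrile sulfide, a chain of the three atoms C2, N4 and S1, with a triple bond C2-N4, a positive formal charge on N4 and a negative formal charge on S1. Two bonds form in both members: C2-C5 joins the carbon end of the nitrile sulfide to the alkene carbon that holds the furan ring, and S1-C7 joins the sulfur end to the alkene carbon that holds the methyl groups. No bond breaks as drawn. C5-C7 drops to a single bond, and C2-N4 drops to a double bond. The members differ at C2 alone. In the difluoromethyl member, C2 carries a difluoromethyl group, whose carbon holds two fluorine atoms and one hydrogen atom; in the hydrogen member, C2 carries a hydrogen atom. This varied group sits directly on a reacting atom, one that acquires a new bond. Each product is a neutral five-membered ring of S1, N4, C2, C5 and C7, in which C5 is a stereocentre.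

Electronic energy and the level B3LYP-D3(BJ)/def2-SVP hold for every barrier here; which barrier is the lower is said only for gaps over 1.0 kcal/mol; the energies in both media rest on the geometries optimised in the gas phase; a barrier means, for both members, the height above the separated molecules. In the gas phase the calculation gives 2.2 kcal/mol for the difluoromethyl member and 6.8 kcal/mol for the hydrogen member: the two lie 4.6 kcal/mol apart, and the difluoromethyl member has the lower barrier. The barriers in a conductor-like polarizable continuum model of acetonitrile are 4.6 kcal/mol for the difluoromethyl member and 9.4 kcal/mol for the hydrogen member: the difluoromethyl member has the lower one, by 4.8 kcal/mol. The change from the gas phase to the conductor-like model of acetonitrile moves the difluoromethyl member's barrier by +2.4 kcal/mol and the hydrogen member's by +2.6 kcal/mol; the hydrogen member's barrier less the difluoromethyl member's makes a gap of +4.6 kcal/mol before the change and of +4.8 kcal/mol after, a move of 0.2 kcal/mol. Among 522 counted pairs that 364 reactions of the class form, 2.9 kcal/mol is the median size of a barrier's move and 0.6 kcal/mol that of a gap's; eight of ten gaps move by 1.2 kcal/mol or less; of the 284 pairs whose gap is called in the gas phase, the order is kept in the conductor-like model of acetonitrile by 235, turned round by 1 and too close to call for 48; this pair is one of those counted. For a further pair of this class, what the gap is in the gas phase serves as the estimate in the conductor-like model of acetonitrile, and 1.2 kcal/mol is what eight of ten keep within; a single barrier is another matter: its median move, 2.9 kcal/mol, is at least twice the gap's, 0.6 kcal/mol; the 1.2 kcal/mol comes from the spread of the gaps' moves and holds nothing of the error of the continuum model. This pair's gap moves by 0.2 kcal/mol, within the 1.2 kcal/mol that eight of ten keep; the order of the two holds, with the difluoromethyl member the lower in the gas phase as in the conductor-like model of acetonitrile.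

How often such an estimate holds was counted on some computed cases of the class; for further cases it may hold less often.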